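`C[Si](C)(C)[C@H:1]1[C:4](=O)[CH:5]=[C:3]1C1CC1`

How much does the barrier for opening this four-membered ring depend on the level of theory?

Let us begin with the bonds, and the ones to watch are C4-C1, C4-C5, C3-C1 and C5-C3 in `C[Si](C)(C)[C@H:1]1[C:4](=O)[CH:5]=[C:3]1C1CC1>>C[Si](C)(C)/[CH:1]=[C:3](/C1CC1)[CH:5]=[C:4]=O`. One bond breaks: C4-C1, the ring bond between the carbonyl carbon C4 and C1, the carbon that carries the trimethylsilyl group. No new bond forms between atoms that were apart. C4-C5 rises to a double bond, C3-C1 rises to a double bond, and C5-C3 drops to a single bond. The cyclopropyl group stays on C3 throughout, and the silyl group stays on C1.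

As drawn, from left to right, this step is an electrocyclic ring opening of a cyclobutenone to a vinylketene.

Now to your question. The saddle point and the minima on both sides were optimised at B3LYP-D3(BJ)/def2-SVP, and every other level is a single point on those geometries. How high is the saddle point at the geometry's own level? And what does each of the other levels make of the same structures?

Energies are given in electronic energy at B3LYP-D3(BJ)/def2-SVP in the gas phase, unless something else is named, and a barrier is counted from the reactant at its lowest located minimum. The starting figure is a barrier in electronic energy above the reactant at its lowest located minimum at B3LYP-D3(BJ)/def2-SVP in the gas phase that comes to 21.9 kcal/mol. In the same basis set comes a barrier in electronic energy above the reactant at its lowest located minimum at B3LYP/def2-SVP//B3LYP-D3(BJ)/def2-SVP in the gas phase that comes to 21.6 kcal/mol. Then the basis set changes, and the calculation has a barrier in electronic energy above the reactant at its lowest located minimum at B3LYP-D3(BJ)/def2-TZVP//B3LYP-D3(BJ)/def2-SVP in the gas phase that comes to 19.9 kcal/mol. A second functional on that basis set brings a barrier in electronic energy above the reactant at its lowest located minimum at ωB97M-V/def2-TZVP//B3LYP-D3(BJ)/def2-SVP in the gas phase that comes to 23.7 kcal/mol. The remaining level, with a basis set of its own, yields a barrier in electronic energy above the reactant at its lowest located minimum at ωB97X-D/6-311+G(d,p)//B3LYP-D3(BJ)/def2-SVP in the gas phase that comes to 26.5 kcal/mol.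

And the energy between the two end points of the step? Take the levels in the same order. The opening figure is a 1.1 kcal/mol reaction energy in electronic energy between the separate, relaxed molecules of the two sides at B3LYP-D3(BJ)/def2-SVP in the gas phase. Beside it stands a -0.2 kcal/mol reaction energy in electronic energy between the separate, relaxed molecules of the two sides at B3LYP/def2-SVP//B3LYP-D3(BJ)/def2-SVP in the gas phase. The change of basis set brings a -1.9 kcal/mol reaction energy in electronic energy between the separate, relaxed molecules of the two sides at B3LYP-D3(BJ)/def2-TZVP//B3LYP-D3(BJ)/def2-SVP in the gas phase. The second functional gives a 2.0 kcal/mol reaction energy in electronic energy between the separate, relaxed molecules of the two sides at ωB97M-V/def2-TZVP//B3LYP-D3(BJ)/def2-SVP in the gas phase. The remaining level has a 4.0 kcal/mol reaction energy in electronic energy between the separate, relaxed molecules of the two sides at ωB97X-D/6-311+G(d,p)//B3LYP-D3(BJ)/def2-SVP in the gas phase.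

Back to the barrier, and now we can ask how far each level stands from the geometry's own, one at a time. Within the same basis set, set against B3LYP-D3(BJ)/def2-SVP, B3LYP/def2-SVP//B3LYP-D3(BJ)/def2-SVP moves the barrier, counted from the reactant at its lowest located minimum, by 0.3 kcal/mol, which counts as about the same, both in electronic energy in the gas phase. The change of basis set comes next, and here, set against B3LYP-D3(BJ)/def2-SVP, B3LYP-D3(BJ)/def2-TZVP//B3LYP-D3(BJ)/def2-SVP lowers the barrier, counted from the reactant at its lowest located minimum, by 2.1 kcal/mol, both in electronic energy in the gas phase. For the second functional on that basis set, set against B3LYP-D3(BJ)/def2-SVP, ωB97M-V/def2-TZVP//B3LYP-D3(BJ)/def2-SVP raises the barrier, counted from the reactant at its lowest located minimum, by 1.8 kcal/mol, both in electronic energy in the gas phase. And for the remaining level, set against B3LYP-D3(BJ)/def2-SVP, ωB97X-D/6-311+G(d,p)//B3LYP-D3(BJ)/def2-SVP raises the barrier, counted from the reactant at its lowest located minimum, by 4.5 kcal/mol, both in electronic energy in the gas phase.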